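The question is how far along its path the saddle point of this step lies, and where that stands among the steps of its class. The reaction as drawn is `Cl[C:5]#[N+:3][O-:1].c1coc([C:7]#[N:2])n1>>Cl[c:5]1[n:3][o:1][c:7](-c2ncco2)[n:2]1`, and the groups at the reacting atoms can be read straight off it. C5 bears a chlorine atom and is triple-bonded to N3, which carries the formal positive charge. O1 is bonded to N3 alone and carries the formal negative charge. C7 belongs to a cyano group: it is triple-bonded to N2 and bears an oxazole ring. The oxazole is a five-membered ring of three carbons, one oxygen and one nitrogen. The ring carbon joined to C7 stands between the ring oxygen and the ring nitrogen. N2 bears no other group, and neither does O1.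

As drawn, from left to right, this step is a 1,3-dipolar cycloaddition of a nitrile oxide to a nitrile.

The nitrile oxide `[O-:1][N+:3]#[C:5]Cl` brings the chain of C5, N3 and O1, and the nitrile `[N:2]#[C:7]c1ncco1` brings the pair C7 and N2. Two bonds form. C5-N2 forms between the carbon that bears the chlorine atom and the nitrogen of the cyano group. O1-C7 forms between the oxygen of the nitrile oxide and the carbon of the cyano group. C5-N3 drops to a double bond. N2-C7 also drops to a double bond. N3-O1 is drawn as a single bond on both sides of the reaction, and the formal charges on N3 and O1 are absent from the product as drawn. At the saddle point the reacting atoms form a ring of five atoms: C5, N3, O1, C7 and N2. The product `Cl[c:5]1[n:3][o:1][c:7](-c2ncco2)[n:2]1` has these atoms in a closed ring, in the order C5, N3, O1, C7, N2 and back to C5. N2 therefore bridges C5 and C7, and O1 links N3 to C7. In the product C5 still bears its chlorine atom and C7 still bears its oxazole ring. No bond of the oxazole ring stands among the bonds that change.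

How far a bond has come means the share that it has made of its change in Wiberg bond order between the path's two ends; energies are electronic, at B3LYP-D3(BJ)/def2-SVP, in the gas phase, counted from the complex of the two partners. This step's barrier is 13.4 kcal/mol and its reaction energy -58.5 kcal/mol. The saddle point in numbers: C5-N2 2.07 Å (bond order 0.29) and O1-C7 2.27 Å (bond order 0.19). At the saddle point the two forming bonds have come 20% of their way on the mean; its class, 59 steps computed alike, has a median of 21%, with eight of ten from 19% to 23%: this step lies at the lower edge of that span, within a point of its end. Of these steps the half with a reaction energy of -52.5 kcal/mol or under has its saddle points at a median of 20%, the other half at 22%: in this class the bonds have come less far at the saddle points of the more downhill steps; this step is of the more downhill half. Three classes computed alike, in the order of their median reaction energies, each with that median and with the median of how far the bonds have come at its saddle points: this step's class, 59 steps: -52.5 kcal/mol, 21%; a 1,3-dipolar cycloaddition of a diazo compound to an imine, 53 steps: -14.6 kcal/mol, 37%; a loss of dihydrogen from a cyclohexa-1,4-diene to an arene, 83 steps: -2.6 kcal/mol, 48%. Within 2 points of the median of this step's class: there lie eight of ten or more of its steps, and so much a next step of the class has to allow for; less far the more downhill that next step is.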